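Let us start with what sits where, and draw one member: `C[C:4]1=[C:8](c2cccc(C(F)(F)F)c2)[CH2:3]O[CH2:7]1`. The ring as drawn has five members, one of them an oxygen, and it holds one carbon-carbon double bond. The oxygen has a methylene group on each side, and those are the two carbons we watch, C3 and C7. C3 carries H3 and is bound to C8, which bears the 3-(trifluoromethyl)phenyl group. C7 carries H7 and is bound to C4, which bears a methyl group. Each of the two methylene carbons thus has the oxygen on one side and a carbon of the double bond on the other.

Now the whole step as drawn: `C[C:4]1=[C:8](c2cccc(C(F)(F)F)c2)[CH2:3]O[CH2:7]1>>C[c:4]1[c:8](-c2cccc(C(F)(F)F)c2)[cH:3]o[cH:7]1.[H][H]`. One hydrogen comes off each methylene carbon. H3-C3 breaks, C7-H7 breaks, and H3-H7 forms. One molecule of hydrogen leaves, and the ring that stays behind is a furan. Inside the ring the double bonds move: C3-C8 rises to a double bond, C4-C7 rises to a double bond, and C8-C4 drops to a single bond. Every member of the series does this, with the same methyl group on C4 and the same oxygen between C3 and C7.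

What differs is the group on C8, and C8 stands right next to C3. Beside our first drawing we write the 2-pyridyl member, `C[C:4]1=[C:8](c2ccccn2)[CH2:3]O[CH2:7]1`, whose ring nitrogen stands next to the carbon bound to C8. Then come the 4-nitrophenyl member, `C[C:4]1=[C:8](c2ccc([N+](=O)[O-])cc2)[CH2:3]O[CH2:7]1`, with the nitro group para to the bond to C8, and the 3-nitrophenyl member, `C[C:4]1=[C:8](c2cccc([N+](=O)[O-])c2)[CH2:3]O[CH2:7]1`, with the nitro group meta to it. The trifluoromethyl group of our first drawing holds that same meta place. And then the tert-butyl member, `C[C:4]1=[C:8](C(C)(C)C)[CH2:3]O[CH2:7]1`, where C8 bears a saturated carbon with three methyl groups. As drawn we have two groups: four members with an aryl ring bound directly to C8, and one with a saturated carbon there.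

What should these differences do to the barrier? The forecaster reasoned that an aryl group conjugated with the ring should accept electron density at the transition state. It reasoned that stronger withdrawal through conjugation would lower the barrier further. The forecaster expected that the 4-nitrophenyl member would have the lowest barrier, with its para nitro group in direct conjugation. The 2-pyridyl member should come second as a strong conjugating acceptor. The forecaster judged that a meta nitro group would withdraw mainly by induction, and it expected that the 3-nitrophenyl member would come third. The 3-(trifluoromethyl)phenyl member should come next, with what the forecaster thought a weaker withdrawing group. The tert-butyl group would offer no conjugation and would donate weakly, and the forecaster expected that this member would have the highest barrier.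

Before any energy goes on the board, we fix what an energy means here: unless something else is named, an energy here is an electronic energy at ωB97M-V/def2-TZVP on geometries from B3LYP-D3(BJ)/def2-SVP in the gas phase, and a barrier is counted from the reactant at its lowest located minimum.

On the barriers, then: the blind forecast that the barriers would rise in the order the 4-nitrophenyl member, the 2-pyridyl member, the 3-nitrophenyl member, the 3-(trifluoromethyl)phenyl member and the tert-butyl member does not hold: in rising order of the barrier in electronic energy above the reactant at its lowest located minimum at ωB97M-V/def2-TZVP//B3LYP-D3(BJ)/def2-SVP in the gas phase: the tert-butyl member, 52.9 kcal/mol; the 4-nitrophenyl member, 54.0 kcal/mol, and the 3-(trifluoromethyl)phenyl member, 54.1 kcal/mol, and the 3-nitrophenyl member, 54.1 kcal/mol, and the 2-pyridyl member, 54.3 kcal/mol, about the same. In the calculation the five barriers span a range of 1.4 kcal/mol between the lowest and the highest value of the barrier in electronic energy above the reactant at its lowest located minimum at ωB97M-V/def2-TZVP//B3LYP-D3(BJ)/def2-SVP in the gas phase in the series.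

What else changes from member to member? We take one quantity at a time, and we begin with the energy of the whole step, with the furan and the hydrogen as separate molecules on the product side. In rising order of the reaction energy in electronic energy between the separate, relaxed molecules of the two sides at ωB97M-V/def2-TZVP//B3LYP-D3(BJ)/def2-SVP in the gas phase: the tert-butyl member, 13.5 kcal/mol; the 3-nitrophenyl member, 15.6 kcal/mol, and the 4-nitrophenyl member, 15.6 kcal/mol, and the 3-(trifluoromethyl)phenyl member, 15.7 kcal/mol, and the 2-pyridyl member, 15.8 kcal/mol, about the same.

Now we go to the transition state itself, and for that we want lengths and bond orders. The bond orders are of Wiberg's kind, in the IAO basis, at B3LYP-D3(BJ)/def2-SVP. Back to the structure we drew at the top: the optimised transition state has H3-H7 at 1.05 Å and H3-C3 at 1.50 Å and C7-H7 at 1.52 Å at the transition state of the 3-(trifluoromethyl)phenyl member. How far have the bonds come there? H3-H7 stands at 43% of its change in bond order, H3-C3 stands at 50% of its change in bond order, and C7-H7 stands at 51% of its change in bond order. C7-H7 and H3-C3 are about equally far along at the transition state of the 3-(trifluoromethyl)phenyl member.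

Let us set the one member with a saturated carbon on C8 beside that. Here the calculation has H3-H7 at 1.07 Å and H3-C3 at 1.51 Å and C7-H7 at 1.50 Å at the transition state of the tert-butyl member. Its bond orders go with those lengths: H3-H7 stands at 42% of its change in bond order, H3-C3 stands at 50% of its change in bond order, and C7-H7 stands at 50% of its change in bond order. At the transition state of the tert-butyl member, H3-C3 and C7-H7 are about equally far along.

Among the aryl rings, the pyridine ring gives H3-H7 at 1.06 Å and H3-C3 at 1.50 Å and C7-H7 at 1.52 Å at the transition state of the 2-pyridyl member. At the transition state of the 2-pyridyl member, C7-H7 and H3-C3 are about equally far along. For the para nitro group we read H3-H7 at 1.05 Å and H3-C3 at 1.50 Å and C7-H7 at 1.52 Å at the transition state of the 4-nitrophenyl member. For the meta nitro group we read H3-H7 at 1.05 Å and H3-C3 at 1.50 Å and C7-H7 at 1.52 Å at the transition state of the 3-nitrophenyl member. Stepping back from the board, we can say that the transition state is central in all five members.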